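Two bonds have to be made in `CC(C)/[CH:8]=[S+:6]/[O-:3].CC(C)(C)[C:1]#[CH:5]>>CC(C)[C@H:8]1[S:6][O:3][CH:5]=[C:1]1C(C)(C)C`: C8-C1 and O3-C5. No bond is drawn as breaking outright. Instead, C8-S6 drops to a single bond, and C1-C5, a triple bond in the alkyne, is drawn double in the product. S6-O3 is drawn as a single bond on both sides. C8 carries the isopropyl group, C1 the tert-butyl group and C5 its hydrogen. C8, S6, O3, C5 and C1 end up in a five-membered ring, and the formal charges on S6 and O3 are gone from the product as drawn.

The step drawn here, read from left to right, is a 1,3-dipolar cycloaddition of a sulfine (a thiocarbonyl oxide) to an alkyne.

The saddle point of this step and the minima on both sides were optimised at B3LYP-D3(BJ)/def2-SVP in gas phase, and at that saddle point the reacting atoms form a ring of five atoms. Every further level in this discussion is a single point on those geometries. How high is the barrier at each of them, what does the reaction energy come to, and how far does each barrier differ from the one at the level of the optimisation?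

Throughout, energies are given in electronic energy at B3LYP-D3(BJ)/def2-SVP in the gas phase, unless something else is named, and a barrier is counted from the separated molecules. The separated molecules and the saddle point are parted by a 14.9 kcal/mol barrier in electronic energy above the separated molecules at B3LYP-D3(BJ)/def2-SVP in the gas phase. For the step as a whole, the calculation arrives at a reaction energy in electronic energy between the separate, relaxed molecules of the two sides at B3LYP-D3(BJ)/def2-SVP in the gas phase that comes to -62.8 kcal/mol.

What remains with the dispersion term omitted and the basis set kept? The saddle point then stands at a 25.0 kcal/mol barrier in electronic energy above the separated molecules at B3LYP/def2-SVP//B3LYP-D3(BJ)/def2-SVP in the gas phase. The same single points return a reaction energy in electronic energy between the separate, relaxed molecules of the two sides at B3LYP/def2-SVP//B3LYP-D3(BJ)/def2-SVP in the gas phase that comes to -51.5 kcal/mol. At B3LYP-D3(BJ)/def2-SVP, in electronic energy, the D3(BJ) dispersion term lowers the barrier, counted from the separated molecules, by 10.1 kcal/mol.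

Next, the dispersion term stays and the basis set changes. The saddle point now stands at a 14.8 kcal/mol barrier in electronic energy above the separated molecules at B3LYP-D3(BJ)/6-31G(d)//B3LYP-D3(BJ)/def2-SVP in the gas phase. For the whole step, these single points return a reaction energy in electronic energy between the separate, relaxed molecules of the two sides at B3LYP-D3(BJ)/6-31G(d)//B3LYP-D3(BJ)/def2-SVP in the gas phase that comes to -61.0 kcal/mol. In electronic energy in the gas phase, the change from B3LYP-D3(BJ)/def2-SVP to B3LYP-D3(BJ)/6-31G(d)//B3LYP-D3(BJ)/def2-SVP moves the barrier, counted from the separated molecules, by 0.0 kcal/mol, which counts as about the same.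

A further basis set, with the dispersion term still in place, brings a 23.5 kcal/mol barrier in electronic energy above the separated molecules at B3LYP-D3(BJ)/def2-TZVP//B3LYP-D3(BJ)/def2-SVP in the gas phase. The step as a whole then comes out with a reaction energy in electronic energy between the separate, relaxed molecules of the two sides at B3LYP-D3(BJ)/def2-TZVP//B3LYP-D3(BJ)/def2-SVP in the gas phase that comes to -42.6 kcal/mol. In electronic energy in the gas phase, the change from B3LYP-D3(BJ)/def2-SVP to B3LYP-D3(BJ)/def2-TZVP//B3LYP-D3(BJ)/def2-SVP raises the barrier, counted from the separated molecules, by 8.7 kcal/mol.

The remaining two levels change the functional as well as the basis set. What do they give for the same structures? The first of them brings a 20.9 kcal/mol barrier in electronic energy above the separated molecules at M06-2X/6-311+G(d,p)//B3LYP-D3(BJ)/def2-SVP in the gas phase. Its figure for the whole step is a reaction energy in electronic energy between the separate, relaxed molecules of the two sides at M06-2X/6-311+G(d,p)//B3LYP-D3(BJ)/def2-SVP in the gas phase that comes to -59.6 kcal/mol. In electronic energy in the gas phase, the change from B3LYP-D3(BJ)/def2-SVP to M06-2X/6-311+G(d,p)//B3LYP-D3(BJ)/def2-SVP raises the barrier, counted from the separated molecules, by 6.0 kcal/mol.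

The second of them brings a 26.4 kcal/mol barrier in electronic energy above the separated molecules at M06-2X/def2-TZVP//B3LYP-D3(BJ)/def2-SVP in the gas phase. Its figure for the whole step is a reaction energy in electronic energy between the separate, relaxed molecules of the two sides at M06-2X/def2-TZVP//B3LYP-D3(BJ)/def2-SVP in the gas phase that comes to -49.4 kcal/mol. In electronic energy in the gas phase, the change from B3LYP-D3(BJ)/def2-SVP to M06-2X/def2-TZVP//B3LYP-D3(BJ)/def2-SVP raises the barrier, counted from the separated molecules, by 11.5 kcal/mol.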